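The forecaster pictured a five-membered ring with a nitrogen-nitrogen double bond in it, flanked by two carbons that would both have to let go.

What does the drawing say? The step, with its labels, is `c1ccc([C:5]2(c3ccccc3)[N:8]=[N:2][CH2:9][S:4]2)cc1>>c1ccc([C-:5](c2ccccc2)[S+:4]=[CH2:9])cc1.[N:8]#[N:2]`. The ring holds C5, N8, N2, C9 and S4. C5 carries two phenyl groups and is bonded to N8 and S4. C9 is a methylene group between N2 and S4. Two bonds break, C9-N2 and N8-C5, and N2 and N8 leave as dinitrogen. On the product side C5 bears a negative formal charge and S4 a positive one, and C9-S4 rises to a double bond. The step drawn here, read from left to right, is a loss of dinitrogen from a 2,5-dihydro-1,3,4-thiadiazole to a reactive thiocarbonyl ylide, which goes on to a thiirane in the Barton-Kellogg olefination.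

What would the two breaking bonds look like at the saddle point? The forecaster reasoned that the two phenyl groups on C5 could spread a developing negative charge into their rings. C9 should get no such help as an unsubstituted methylene. The forecaster concluded that N8-C5 should therefore be stretched much further than C9-N2; C9-N2 was expected to remain a clearly partial bond.

What would the step cost? The forecaster argued that the new triple bond between the nitrogens should more than pay for forming the ylide. The phenyl groups should lower the cost at one end, and sulfur should help at the other by carrying positive charge. From these points the forecaster inferred a single figure for the barrier.

Where would the saddle point lie along the path? The forecaster judged that advanced cleavage at C5 and moderate cleavage at C9 should leave the transition state central.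

So how far do the bonds stretch in the calculation? The path opens with C9-N2 at 1.47 Å at the reactant end of the path, and the optimised saddle point has C9-N2 at 1.87 Å at the transition state. The forecast of 2.00 Å for C9-N2 was 0.13 Å too long, which counts as a hit. The other breaking bond opens with N8-C5 at 1.51 Å at the reactant end of the path and reaches N8-C5 at 2.18 Å at the transition state. On this bond, the forecast of 2.30 Å for N8-C5 was 0.12 Å too long, which counts as a hit.

How much of the bonding has changed by then? By bond order is meant the Wiberg bond order in the IAO basis, by charge the IAO charge, at B3LYP-D3(BJ)/def2-SVP. The saddle point has C9-N2 with a bond order of 0.54 at the transition state and N8-C5 with a bond order of 0.37. The same structure shows N2-N8 with a bond order of 2.46, C9-S4 with a bond order of 1.18 and C5-S4 with a bond order of 1.14. C9-N2 has covered 47% of the way to its product bond order, and N8-C5 has covered 62% of the way to its product bond order. On average the two breaking bonds stand at 54% of their change in bond order. The blind forecast that the transition state would be central holds: the saddle point is central. Along the path the bonds change in one stage.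

What separates the two ends of the path? Unless something else is named, an energy here is an electronic energy with zero-point energy at PBE0-D3(BJ)/def2-TZVP on geometries from B3LYP-D3(BJ)/def2-SVP in the gas phase, and a barrier is counted from the reactant at its lowest located minimum. Between the ring and its fragments the calculation places a -2.6 kcal/mol reaction energy in electronic energy with zero-point energy between the separate, relaxed molecules of the two sides at PBE0-D3(BJ)/def2-TZVP//B3LYP-D3(BJ)/def2-SVP in the gas phase.

Do the surroundings alter the climb? Going from the gas phase to a conductor-like polarizable continuum model of acetonitrile at B3LYP-D3(BJ)/def2-SVP, in electronic energy, raises the barrier, counted from the reactant at its lowest located minimum, by 1.5 kcal/mol. With the other continuum model, going from the gas phase to the SMD (solvation model based on density) continuum model of acetonitrile at B3LYP-D3(BJ)/def2-SVP, in electronic energy, raises the barrier, counted from the reactant at its lowest located minimum, by 2.4 kcal/mol. For a second medium, going from the gas phase to a conductor-like polarizable continuum model of toluene at B3LYP-D3(BJ)/def2-SVP, in electronic energy, moves the barrier, counted from the reactant at its lowest located minimum, by 0.9 kcal/mol, which counts as about the same. Its other model gives the remaining case: going from the gas phase to the SMD (solvation model based on density) continuum model of toluene at B3LYP-D3(BJ)/def2-SVP, in electronic energy, raises the barrier, counted from the reactant at its lowest located minimum, by 1.6 kcal/mol.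

How high, then, is the saddle point itself? On the geometries optimised at B3LYP-D3(BJ)/def2-SVP, the saddle point's and those of the minima on both sides, the barrier in electronic energy with zero-point energy above the reactant at its lowest located minimum in the gas phase comes to 17.3 kcal/mol at B3LYP-D3(BJ)/def2-SVP, 17.9 kcal/mol at B3LYP/6-31G(d), 13.2 kcal/mol at B3LYP-D3(BJ)/def2-TZVP, 23.0 kcal/mol at PBE0-D3(BJ)/def2-SVP and 19.5 kcal/mol at PBE0-D3(BJ)/def2-TZVP. The blind forecast of 24.0 kcal/mol for the barrier in electronic energy with zero-point energy above the reactant at its lowest located minimum at PBE0-D3(BJ)/def2-TZVP//B3LYP-D3(BJ)/def2-SVP in the gas phase was 4.5 kcal/mol too high.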